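How high is the barrier when these two partners close a ring, and how firm is that number from one setting to another?

Start from the drawing: `CC(=O)[N-:4][N+:3](C)=[CH2:2].COC(=O)[CH:6]=[CH2:9]>>COC(=O)[C@H:6]1[CH2:2][N:3](C)[N:4](C(C)=O)[CH2:9]1`. On the left stands a chain of three atoms, C2, N3 and N4. C2 is a bare methylene end, joined to N3 by a double bond. N3 bears a methyl group and a positive formal charge. N4 bears a negative formal charge and an acetyl group, whose carbonyl carbon sits directly on N4. The second molecule is an alkene, and C6-C9 is its double bond. C6 carries one hydrogen and the methyl ester group, whose carbonyl carbon sits directly on C6, while C9 is a bare methylene end.

The chain has two ends, C2 and N4, and the alkene has two carbons, C6 and C9. The product tells us which end meets which: `COC(=O)[C@H:6]1[CH2:2][N:3](C)[N:4](C(C)=O)[CH2:9]1`. There C2 is bonded to C6, the carbon with the ester group, and N4 is bonded to C9, the methylene end. Two bonds form, then: C2-C6 and N4-C9. In the same step C2-N3 drops to a single bond, and C6-C9 drops to a single bond. Walk around the product and you pass C6, C2, N3, N4 and C9 before arriving back at C6, so the product is a five-membered ring with its two nitrogens adjacent. N3 keeps its methyl group, N4 keeps its acetyl group, and the ester group stays on C6. Neither nitrogen carries a formal charge in the product as drawn.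

How high is the step that does all this?

Energies are electronic, at B3LYP-D3(BJ)/def2-SVP; the barrier is counted from the complex of the two partners; each number in a solvent rests on single points at the gas-phase geometries and is set against the gas phase; 0.5 kcal/mol or less counts as about the same. For the endo saddle point of this step, with the ester carbonyl group s-cis to the alkene's double bond, the calculation arrives at a barrier of 3.6 kcal/mol in the gas phase. For acetonitrile, the conductor-like model raises the barrier by 0.7 kcal/mol; SMD raises it by 0.8 kcal/mol. For toluene, the conductor-like model raises the barrier by 0.4 kcal/mol; SMD raises it by 0.3 kcal/mol: both count as about the same as in the gas phase. In the conductor-like model the barrier comes out about the same in acetonitrile and in toluene: 0.3 kcal/mol apart. Charges are IAO charges. The labelled atoms are C2, N3 and N4 of the three-atom chain and C6 and C9 of the alkene: C2-C6 and N4-C9 are the new bonds, and C2-N3 and C6-C9 each drop to a single bond. The labelled atoms bear 0.17 e less charge, whatever its sign, at the transition state than at the reactant end of the path. Take 100 steps computed alike whose labelled atoms bear over 0.10 e less charge, signs aside, at the transition state: acetonitrile in the conductor-like model lowers the barrier in 31 of them, leaves it about the same in 36 and raises it in 33; this step is among the 33 with the higher barrier; in SMD acetonitrile raises this step's barrier.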